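`[Cl:6][c:7]1c2c(ccn1)c(-c1nc(sc1)-c1c[nH]c3ncc(Br)cc31)c[nH]2.C[NH:3]C`

The forecaster's first thought on seeing the structures was of C7, the carbon that bears chlorine, in this reaction: `[Cl:6][c:7]1c2c(ccn1)c(-c1nc(sc1)-c1c[nH]c3ncc(Br)cc31)c[nH]2.C[NH:3]C>>[Cl-:6].n1c(csc1-c1c2c([nH]c1)ncc(c2)Br)-c1c[nH]c2c1ccn[c:7]2[NH+:3](C)C`. As drawn, the step is an attack of a neutral amine at a heteroaryl carbon that carries chlorine. Across the arrow, C7-N3 forms and Cl6-C7 breaks. What has to be settled before any number can be guessed?

First, what might make C7 open to attack by N3? The forecaster reasoned that the neighbouring ring nitrogen would take up the negative charge pushed into the ring. It thought the fused pyrrole ring would work the other way and make C7 less electrophilic. Next, what stands against the step? The forecaster argued that two neutral molecules would have to develop charge separation in the gas phase with nothing to stabilise it. The forecaster pictured a single transition state with N3 positive and with the ring and the departing chlorine negative. The forecaster reasoned that the neighbouring pyrrole hydrogen would reach the departing chlorine in a weak contact, and it expected that contact to stabilise the developing chloride. The forecaster also reasoned that bringing two molecules together would add a further free-energy cost to the electronic barrier.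

And the geometry? For C7-N3 it expected a fairly short bond, close to a stretched single bond to a positively charged nitrogen. The forecaster reasoned that Cl6-C7 should be clearly stretched because chloride departure would carry the charge separation and the energy cost.

Which numbers can test all this? The origin of both geometries and energies is OrbMol v2, a neural network potential. Barriers count from the separate molecules, as gas-phase free energy (low modes after Grimme, 298 K, 1 atm).

How high does the step stand? The calculation puts it at a 38.4 kcal/mol barrier; the blind forecast of 42.0 kcal/mol for the barrier lies 3.6 kcal/mol over the calculated value. The path started from one starting conformer.

Does charge pass between the two molecules, and how far have the bonds changed? Wiberg bond orders and charges were taken from GFN2-xTB. The dimethylamine has given up electron density at the transition state, and the substrate has taken up electron density at the saddle point. The saddle point carries C7-N3 with a bond order of 0.55 at the saddle point and Cl6-C7 with a bond order of 0.68.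

That leaves the lengths, and the new bond comes up for inspection here. The product has C7-N3 measuring 1.47 Å at the path's product end. The optimised saddle point has a C7-N3 separation of 1.74 Å in the transition state. The forecast of 1.62 Å for C7-N3 is 0.12 Å shorter than the calculated value.

Now the bond that breaks. The reactant shows Cl6-C7 of length 1.74 Å at the start of the path. The saddle point shows Cl6-C7 measuring 1.98 Å in the transition state. Concerning this last length, the forecast of 2.25 Å for Cl6-C7 is 0.27 Å longer than the calculated value. The potential approximates ωB97M-V in def2-TZVPD. To agree with DFT on similar steps, the energy of the saddle point was lowered by three tenths of a kcal/mol.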